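`COC(OC)/[C:5](=[N:7]\C)[C:6](C)=[N+:2]=[N-:3]`

A dimethoxymethyl group sits on C5, a methyl group on C6 and a methyl group on N7 in the step `COC(OC)/[C:5](=[N:7]\C)[C:6](C)=[N+:2]=[N-:3]>>COC(OC)[c:5]1[n:7](C)[n:3][n:2][c:6]1C`. As drawn, from left to right, this step is a ring closure of an alpha-diazoimine to a 1,2,3-triazole. The reactant is an open chain. C5 is the imine carbon: it bears the dimethoxymethyl group, is double-bonded to N7 and is joined by a single bond to C6. The carbon of the dimethoxymethyl group carries one hydrogen and two methoxy groups, and none of its bonds is among those that change. C6 is the diazo carbon: besides C5 and its methyl group, it is bonded to N2, and the diazo unit ends at N3. As drawn, N2 bears a formal positive charge and N3 a formal negative charge, and a double bond links the two. The atoms N7, C5, C6, N2 and N3 form a connected sequence with N7 and N3 at its two ends, so a bond between these two closes a ring. The step has one new bond, N7-N3, and no bond breaks. In the same step, C5-C6 gains double-bond character, and N7-C5 and C6-N2 each drop to a single bond. The product holds a new five-membered ring of three adjacent nitrogens and two adjacent carbons, and the formal charges of the diazo unit are gone. N2-N3, drawn as the double bond of the diazo unit, is now a bond of the ring, and neither N2 nor N3 bears a substituent. Geometries from B3LYP-D3(BJ)/def2-SVP; on them electronic energies in the gas phase, barriers from the reactant at its lowest located minimum. 6.5 kcal/mol at B3LYP-D3(BJ)/def2-SVP, 8.3 kcal/mol at ωB97M-V/def2-TZVP: this step's barrier moves by +1.8 kcal/mol between the two. Over 64 steps of the class, computed alike, that change has a median of +1.9 kcal/mol; its middle eight tenths run from +0.4 kcal/mol to +2.6 kcal/mol: this step lies inside that span. In eight of ten or more of these steps the class's median, added to the barrier at B3LYP-D3(BJ)/def2-SVP, gave the barrier at ωB97M-V/def2-TZVP to within 1.5 kcal/mol: on a next step of the class computed alike allow for that much. On this step itself 6.5 kcal/mol with the median added gives 8.4 kcal/mol, 0.1 kcal/mol from the 8.3 kcal/mol at ωB97M-V/def2-TZVP: within that allowance.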